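Student: How close can somebody come to the barrier and the transition-state geometry of this fragmentation with nothing but the drawn structures to go on?

Let us begin with what the forecaster could see, and what not. It had the reactant `C[NH:8][NH:1][CH:7](C)[N:3](C)C`, the two products `C/[N:8]=[NH+:1]/[CH-:7]C` and `C[NH:3]C`, the list of bonds that change, and the name of the method. It had no energy, no distance and no bond order from the calculation.

The drawing itself tells a good deal. C7 carries a methyl group, the dimethylamino nitrogen N3 and the hydrazine nitrogen N1. N1 is bonded to N8, and N8 carries a methyl group and the hydrogen H8. In this step C7-N3 breaks, N8-H8 breaks and N3-H8 forms. The amine `C[NH:3]C` leaves, and the fragment that remains is drawn with a positive formal charge on N1 and a negative formal charge on C7. The reacting atoms H8, N8, N1, C7 and N3 form a ring of five atoms at the transition state.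

From here the forecaster reasoned as follows. It reasoned that the charge-separated fragment should lie well above the neutral reactant when no solvent surrounds it. The forecaster concluded that the transition state should therefore look like the products, with the bond from carbon to the leaving nitrogen expected to be largely broken and the hydrogen expected to be mostly handed over. The forecaster argued that a hydrogen transfer through five centres should be geometrically awkward beside one through six, so that the partial bonds to the hydrogen would be stretched. The forecaster thought that the lone pairs on the two hydrazine nitrogens would push electron density toward the carbon as the amine departs, and it thought that this would make the cleavage possible. Even so, the barrier was expected to be high.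

Now to the optimised saddle point, starting with the geometry. The new bond to hydrogen comes with an N3-H8 distance of 1.14 Å at the transition state, on its way to an N3-H8 distance of 1.03 Å at the product end of the path. On this distance, the blind forecast of 1.25 Å for N3-H8 at the transition state is 0.11 Å longer than the calculated value and counts as a hit. The next bond to ask about is the one to the leaving group. It starts from a C7-N3 distance of 1.48 Å at the reactant end of the path, and the saddle point has a C7-N3 distance of 1.93 Å at the transition state. The forecast of 2.15 Å for C7-N3 is 0.22 Å longer than the calculated value. The third bond, the one that gives up the hydrogen, goes from an N8-H8 distance of 1.02 Å at the reactant end of the path to an N8-H8 distance of 1.54 Å at the transition state.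

Distances are one way of asking how far a bond has come; bond orders are another. A word on definitions: the bond orders are of Wiberg's kind, in the IAO basis and the charges are IAO charges, at B3LYP-D3(BJ)/def2-SVP. For the two bonds to the hydrogen, N3-H8 stands at 73% of its change in bond order at the transition state, and N8-H8 stands at 73% of its change in bond order. For the bond to the leaving amine, C7-N3 stands at 51% of its change in bond order. Over the whole set, the three forming and breaking bonds have made 65% of their change in bond order on average. As to where the saddle point sits on the path, the blind forecast that the transition state would be late holds: the saddle point is late.

What remains is the energy, and it needs its convention: the level is M06-2X/def2-TZVP//B3LYP-D3(BJ)/def2-SVP in the gas phase and the energies are given in electronic energy, unless something else is named; a barrier is counted from the minimum at the reactant end of the path. The products end of the path gives a reaction energy of 27.8 kcal/mol in electronic energy between the minima at the two ends of the path at M06-2X/def2-TZVP//B3LYP-D3(BJ)/def2-SVP in the gas phase. The climb to the saddle point comes out as a 52.3 kcal/mol barrier in electronic energy above the minimum at the reactant end of the path at M06-2X/def2-TZVP//B3LYP-D3(BJ)/def2-SVP in the gas phase. For the height, the blind forecast of 40.0 kcal/mol for the barrier in electronic energy above the minimum at the reactant end of the path at M06-2X/def2-TZVP//B3LYP-D3(BJ)/def2-SVP in the gas phase lies 12.3 kcal/mol under the calculated value.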